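The groups at the reacting atoms can be read from the reaction as drawn, `CC(=O)[N-:6][N+:2](C)=[CH2:4].N#CC[CH:8]=[CH2:7]>>CC(=O)[N:6]1[N:2](C)[CH2:4][C@@H:8](CC#N)[CH2:7]1`. The step drawn here, read from left to right, is a 1,3-dipolar cycloaddition of an azomethine imine to an alkene. In the azomethine imine `[CH2:4]=[N+:2](C)[N-:6]C(C)=O`, N6 carries the negative formal charge and an acetyl group, N2 carries the positive formal charge and a methyl group, and C4 is a methylene end joined to N2 by a double bond. The alkene `[CH2:7]=[CH:8]CC#N` has a methylene end at C7, while C8 bears one hydrogen and a cyanomethyl group. Two bonds form in the drawing. The new bond C4-C8 links the methylene end of the azomethine imine to the substituted alkene carbon, and the new bond N6-C7 links the acetyl-bearing nitrogen to the methylene end of the alkene. C4-N2 drops to a single bond, and C8-C7 drops to a single bond. The product `CC(=O)[N:6]1[CH2:7][C@H:8](CC#N)[CH2:4][N:2]1C` contains a five-membered ring made up of N6, N2, C4, C8 and C7. Neither N6 nor N2 bears a formal charge in it, and C8 is drawn as a stereocentre carrying the cyanomethyl group. The geometries are those optimised in the gas phase, and a solvent model enters by single-point energies on them; every barrier is taken from the separated molecules; every barrier here is an electronic energy at B3LYP-D3(BJ)/def2-SVP. For this step the calculation gives a barrier of 5.5 kcal/mol in the gas phase and of 7.2 kcal/mol in a conductor-like polarizable continuum model of toluene; the shift with the change of medium is +1.7 kcal/mol. In the class as counted, 222 steps, the median of the shifts is +1.6 kcal/mol, and +0.8 kcal/mol to +2.6 kcal/mol is the span of eight in ten; this step is one of the counted; it lies within that span. Where a further step of this class comes in, the class's rule gives that step's barrier in the conductor-like model of toluene as the one in the gas phase plus 1.6 kcal/mol, the margin being 1.0 kcal/mol, the farthest that the span runs from its median; the margin is as wide as the shift scatters in the class and says nothing of a model's accuracy; the margin of this class is larger than half of its median shift (1.0 kcal/mol against 1.6 kcal/mol): in eight of ten counted steps the barrier shifts the same way, by +0.8 kcal/mol at one end and +2.6 kcal/mol at the other. Worked through for this step, 5.5 kcal/mol plus 1.6 kcal/mol equals 7.1 kcal/mol; the barrier computed in the conductor-like model of toluene is 7.2 kcal/mol, a distance of 0.1 kcal/mol, inside the margin; with nothing added the gap would be 1.7 kcal/mol.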